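The bonds to make in `[Cl:1][C:5][Cl:8].COC(=O)[C:4]#[C:2]C(F)(F)F>>COC(=O)[C:4]1=[C:2](C(F)(F)F)[C@:5]1([Cl:1])[Cl:8]` are C5-C4 and C5-C2. The step drawn here, read from left to right, is an addition of a singlet carbene to an alkyne (a cyclopropene forms). Every atom stays attached to its neighbours, and C4-C2 drops to a double bond.

One molecule, `[Cl:1][C:5][Cl:8]`, is dichlorocarbene. Its carbon, C5, carries Cl1 and Cl8 and nothing else: two bonds in all, with no formal charge drawn on any atom. The two chlorines are the same group, and both remain on C5 from start to finish as drawn.

The other molecule, `COC(=O)[C:4]#[C:2]C(F)(F)F`, is an alkyne with a different group at each end of its triple bond, C4-C2. C4 bears the methyl ester group, attached through the carbonyl carbon, and C2 bears the trifluoromethyl group. Neither alkyne carbon carries a hydrogen, and these two groups are the only substituents on the triple bond. The carbonyl, the methoxy part of the ester and the three fluorines take no part in the bond changes as drawn.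

The product, `COC(=O)[C:4]1=[C:2](C(F)(F)F)[C:5]1([Cl:1])[Cl:8]`, has one new feature: a three-membered ring. C5 now bears four bonds, to Cl1, Cl8, C4 and C2. The double bond of the ring joins C4, which bears the ester group, to C2, which bears the trifluoromethyl group.

On geometries from B3LYP-D3(BJ)/def2-SVP throughout: electronic energies in the gas phase, with barriers from the complex of the two partners. Counted from the separated molecules this step's barrier at B3LYP-D3(BJ)/def2-SVP is negative, -3.8 kcal/mol: the two first bind to a complex 5.0 kcal/mol below them, and the saddle point still lies below where they started; so the barriers here count from that complex. Keep basis-set superposition in mind: with a double-zeta basis, partners that sit close use each other's basis functions, so the complex and the saddle point both come out a few kcal/mol too low relative to the separated molecules. 1.2 kcal/mol at B3LYP-D3(BJ)/def2-SVP, 3.5 kcal/mol at ωB97M-V/def2-TZVP: this step's barrier moves by +2.3 kcal/mol between the two. Its class, 111 steps computed alike, has a median of +3.5 kcal/mol for that change, with eight of ten from +2.4 kcal/mol to +5.5 kcal/mol: this step lies under the lower end of that span. Add the class's median to a barrier at B3LYP-D3(BJ)/def2-SVP: in eight of ten or more of these steps the sum lay within 2.0 kcal/mol of the barrier at ωB97M-V/def2-TZVP; on a next step of the class allow for as much. For this step too the sum came within the allowance: 4.7 kcal/mol, 1.2 kcal/mol from its barrier at ωB97M-V/def2-TZVP; that allowance is the span's longer side: a step can lie beyond the nearer end of the span and within the allowance; taken as it is, the barrier at B3LYP-D3(BJ)/def2-SVP misses that at ωB97M-V/def2-TZVP by 2.3 kcal/mol; this step is one of the 111 steps counted.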